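At the reactant end of the path lie two partners, a carbonyl oxide and a single water molecule, and no bond of the drawing has yet changed. The reaction as drawn is `c1cc([C:1](c2ccncc2)=[O+:2][O-:8])ccn1.[OH2:3]>>c1cc([C:1](c2ccncc2)([O:2][OH:8])[OH:3])ccn1`. The step drawn here, read from left to right, is an addition of the O-H bond of a single water or alcohol molecule across a carbonyl oxide, computed in the gas phase.

On the left, C1 carries two pyridine rings, each joined to it through the ring carbon opposite the nitrogen, and a double bond to O2. O2 carries the formal positive charge and is bonded to O8, which carries the formal negative charge. Water brings O3, with H3 on it. On the right, C1 has four single bonds, to the two rings, to O2 and to O3. O3 is now a hydroxyl group on C1, and O2 and O8 make up an oxygen-oxygen chain that ends in H3. The formal charges are gone, and both rings are the same on the two sides.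

Two bonds form, C1-O3 and O8-H3, and one breaks, O3-H3. C1-O2 drops to a single bond. H3 therefore moves from O3 to O8, and O3 lands on C1.

What follows is electronic energy at B3LYP-D3(BJ)/def2-SVP in the gas phase wherever nothing else is named, with each barrier counted from the complex of the two partners. Bond orders are Wiberg bond orders in the IAO basis. The three bonds to watch along the path are C1-O3, O8-H3 and O3-H3. In the calculation, at 24% of the stretch of the path in which the bonds change the electronic energy at B3LYP-D3(BJ)/def2-SVP in the gas phase is 6.7 kcal/mol above the complex of the two partners, with C1-O3 at 2.15 Å (bond order 0.20), O8-H3 at 1.58 Å (0.20), O3-H3 at 1.03 Å (0.68).

Where does the transition state lie? The transition state is reached at 37% of the stretch of the path in which the bonds change. And how does it stand when judged by the bond orders? Early or late is judged here by the bond orders: on average the three forming and breaking bonds have come 32% of their way at the transition state (early under 40%, late over 60%), which makes it early; the place on the way, in per cent of the stretch, is a second measure.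

How high is that point? The climb comes out as a barrier of 8.1 kcal/mol in electronic energy above the complex of the two partners at B3LYP-D3(BJ)/def2-SVP in the gas phase. Beside it stands a barrier of 7.7 kcal/mol in electronic energy above the complex of the two partners at ωB97M-V/def2-TZVP//B3LYP-D3(BJ)/def2-SVP in the gas phase.

Do O8-H3 and O3-H3 change one after the other, or as a pair? Along the path O8-H3 and O3-H3 change together. And how do the two compare at the transition state? At the transition state, O8-H3 and O3-H3 are about equally far along. The path has a single stage.

Now the other side of the barrier. The bonds to read are again C1-O3, O8-H3 and O3-H3. Here, at 98% of the stretch of the path in which the bonds change the electronic energy at B3LYP-D3(BJ)/def2-SVP in the gas phase is 26.2 kcal/mol below the complex of the two partners, with C1-O3 at 1.44 Å (bond order 0.93), O8-H3 at 0.98 Å (0.80), O3-H3 at 1.86 Å (0.07). From the point at 98% of that stretch the energy has 4.2 kcal/mol yet to fall to the minimum at the product end of the path. For the step as drawn, the calculation gives a reaction energy in electronic energy between the minima at the two ends of the path at B3LYP-D3(BJ)/def2-SVP in the gas phase that comes to -30.4 kcal/mol.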